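`CC(=O)c1ccc([C:1]([CH2:3][B:5](C)C)=[O:2])cc1>>CC(=O)c1ccc([C:1](=[CH2:3])[O:2][B:5](C)C)cc1`

`C[B:5](C)[CH2:3][C:1](C)=[O:2]>>C[B:5](C)[O:2][C:1](C)=[CH2:3]`

As drawn, from left to right, either reaction is a 1,3-shift of boron from carbon to oxygen in an alpha-boryl ketone.

Same in both reactions: the reacting core. A ketone carbon C1 bears the oxygen O2 and a methylene carbon C3, and C3 carries the boron B5, which has two methyl groups of its own. Each reactant is a neutral ketone with a three-coordinate boron. In the same step, B5-O2 forms and B5-C3 breaks. As drawn, C3-C1 rises to a double bond and C1-O2 drops to a single bond.

The one changed group is the remaining substituent on C1. In the methyl member it is a methyl group. In the 4-acetylphenyl member it is a benzene ring joined to C1 through one ring carbon, with an acetyl group on the ring carbon opposite. This acetyl group carries no labels and is drawn alike on both sides of the arrow, with its carbonyl intact.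

Position, for later: the changed group sits directly on C1. As drawn, C1 neither gains nor loses a bond, though its bonds to C3 and O2 both change order. C1 is next to C3 and O2, the two atoms that lose and gain the bond to boron, and two bonds from B5 in the reactant.

Each product has a terminal methylene C3 double-bonded to C1, and O2 now links C1 to the dimethylboryl group. The methyl member's product keeps the methyl group on C1, and the 4-acetylphenyl member's product keeps the aryl ring with its acetyl group there.

The level B3LYP-D3(BJ)/def2-SVP and the gas phase apply to every barrier here; both kinds of energy are computed on one set of geometries, optimised at B3LYP-D3(BJ)/def2-SVP, with the harmonic frequencies from there; both members' barriers are counted from the reactant at its lowest located minimum; gaps of 1.0 kcal/mol or less are left uncalled; for the free energies every molecule counts as an ideal gas at 1 atm and 298.15 K.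

The 4-acetylphenyl member's barrier stands at 9.5 kcal/mol and the methyl member's at 9.7 kcal/mol in electronic energy: 0.2 kcal/mol apart, and so too close to call.

The 4-acetylphenyl member comes to a barrier of 12.4 kcal/mol in free energy, the methyl member to one of 11.1 kcal/mol; the methyl member's is the lower by 1.3 kcal/mol.

Between electronic energy and free energy the two barriers move by +2.9 kcal/mol (the 4-acetylphenyl member) and +1.4 kcal/mol (the methyl member); taken as the methyl member's barrier less the 4-acetylphenyl member's, the gap is +0.2 kcal/mol in electronic energy and -1.3 kcal/mol in free energy, a move of 1.5 kcal/mol.

For the 30 pairs counted in this class, which 35 reactions make up, a barrier's move has a median size of 1.4 kcal/mol, a gap's move one of 1.0 kcal/mol, and eight of ten gaps move by no more than 2.0 kcal/mol; of the 23 pairs with a called gap in electronic energy the order is the same in free energy for 19, the other way round for none and too close to call for 4; the class's count takes in this pair too.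

If a further pair of this class is in question, carry the gap over from electronic energy to free energy unchanged and allow 2.0 kcal/mol, which covers eight cases of ten; a single barrier moves further, though by less than twice as much: 1.4 kcal/mol in the median against 1.0 kcal/mol; none of these numbers says how accurate the harmonic treatment is.

Here the gap moves by 1.5 kcal/mol, which is within the allowance of 2.0 kcal/mol; in electronic energy the two are too close to call; in free energy the methyl member has the lower barrier.

How often such an estimate holds was counted on some computed cases of the class; for further cases it may hold less often.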